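Before anything moves, I read the groups off the drawing, and this is the drawing: `C/[N:9]=[C:6](\C)[O:3][c:4]1cccc(C2CC2)c1>>C[N:9]([C:6](C)=[O:3])[c:4]1cccc(C2CC2)c1`. As drawn, from left to right, this step is a Chapman rearrangement.

The left-hand molecule is an aryl imidate, and each reacting atom has its own set of neighbours. N9 carries a methyl group and is double-bonded to C6. C6 carries a methyl group of its own and is single-bonded to O3. O3 has only two neighbours, C6 and C4. C4 is a carbon of a benzene ring, and it bears no hydrogen. The two ring carbons on either side of C4 each carry one hydrogen. The benzene ring has one other substituent, a cyclopropyl group, which is a three-membered ring of carbon. That group stands meta to C4, with one ring carbon between C4 and the carbon that bears it.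

The right-hand molecule is a tertiary amide. N9 now has three carbon neighbours: its methyl group, C6 and C4. C6 still carries its methyl group and is now the carbonyl carbon, double-bonded to O3.

Reading across the arrow, four bonds change, and they all belong to this one step. The bond C4-N9 forms. The bond C4-O3 breaks. O3-C6 rises to a double bond. C6-N9 drops to a single bond. So the benzene ring leaves oxygen and ends up on nitrogen, while the chain N9, C6, O3 stays joined throughout. C4 is the atom that changes partner, with O3 on the left and N9 on the right. C6 has both O3 and N9 as neighbours on each side of the arrow. The two methyl groups, the cyclopropyl group and the ring hydrogens appear on both sides as drawn. Reactant and product are isomers, with every atom of the left-hand molecule present in the right-hand one.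

A bond's progress is the share made of its change in Wiberg bond order from end to end of the path; the energies, electronic, in the gas phase, at B3LYP-D3(BJ)/def2-SVP, count from the minimum at the reactant end of the path. 40.8 kcal/mol is the barrier, -18.8 kcal/mol the reaction energy. The saddle point has C4-N9 at 1.83 Å (bond order 0.51) and C4-O3 at 1.71 Å (bond order 0.57). The 111 steps of its class, computed alike, have a median of 46% for how far the two forming and breaking bonds have come at the saddle point, and eight of ten lie between 45% and 47%; here it is 46% on the mean: this step lies at that median. These steps split at their median reaction energy, -18.7 kcal/mol: the more downhill half has its saddle points at a median of 46%, the other half at 46%: within a point of each other: in this class the two halves do not part; this step is of the more downhill half. Three classes computed alike, in the order of their median reaction energies, each with that median and with the median of how far the bonds have come at its saddle points: 32 steps of the kind an uncatalysed four-centre hydrosilylation of a carbonyl group: -36.1 kcal/mol, 42%; this step's own class, 111 steps: -18.7 kcal/mol, 46%; 61 steps of the kind a Chugaev elimination: +3.3 kcal/mol, 45%. In this step's class the bonds have come within one point of the class's median in eight of ten or more of the steps: so much to allow for on a next step of the class.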